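Exam question: what barrier and what reaction energy does the step below have at each level of theory applied to its optimised structures?

In `C[CH2:3][OH:7]`, C3 carries a methyl group, H3 and O7, and O7 carries H7. In `COC[C@H](C)[CH:5]=[O:1]`, C5 is an aldehyde carbon double-bonded to O1, and its neighbour is a stereocentre bearing a methyl group and a methoxymethyl group. The reaction as drawn is `C[CH2:3][OH:7].COC[C@H](C)[CH:5]=[O:1]>>C[CH:3]=[O:7].COC[C@H](C)[CH2:5][OH:1]`. H3-C3 breaks and H3-C5 forms; O7-H7 breaks and H7-O1 forms. C3-O7 rises to a double bond and C5-O1 drops to a single bond. The alcohol on the left thereby becomes the aldehyde `CC=O`, and the aldehyde on the left becomes the alcohol `COC[C@H](C)CO`.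

The step drawn here, read from left to right, is an uncatalysed transfer of two hydrogens from an alcohol to a carbonyl group.

The saddle point and the minima on both sides were optimised at B3LYP-D3(BJ)/def2-SVP, and every other level is a single point on those geometries. How high is the saddle point at the geometry's own level? What does each single-point level give for the barrier and the reaction energy, and what is its shift from the geometry's own level?

Here the level is B3LYP-D3(BJ)/def2-SVP in the gas phase, energies are told in electronic energy and a barrier is measured from the separated molecules, save where something else is named. The saddle point of this step has a barrier of 17.3 kcal/mol above the separated molecules, in electronic energy at B3LYP-D3(BJ)/def2-SVP in the gas phase. For the step as a whole, the calculation gives a reaction energy that comes to -4.4 kcal/mol between the separate, relaxed molecules of the two sides, in electronic energy at B3LYP-D3(BJ)/def2-SVP in the gas phase.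

The first single-point level changes the basis set alone: B3LYP-D3(BJ)/def2-TZVP. On the saddle point it yields a barrier of 22.3 kcal/mol above the separated molecules, in electronic energy at B3LYP-D3(BJ)/def2-TZVP//B3LYP-D3(BJ)/def2-SVP in the gas phase. The two sides of the step have a reaction energy that comes to -2.7 kcal/mol between the separate, relaxed molecules of the two sides, in electronic energy at B3LYP-D3(BJ)/def2-TZVP//B3LYP-D3(BJ)/def2-SVP in the gas phase. Set against the starting level, going from B3LYP-D3(BJ)/def2-SVP to B3LYP-D3(BJ)/def2-TZVP//B3LYP-D3(BJ)/def2-SVP, in electronic energy in the gas phase, raises the barrier, counted from the separated molecules, by 5.0 kcal/mol.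

The next single-point level is PBE0-D3(BJ)/def2-SVP. The saddle point now has a barrier of 15.1 kcal/mol above the separated molecules, in electronic energy at PBE0-D3(BJ)/def2-SVP//B3LYP-D3(BJ)/def2-SVP in the gas phase. Its counterpart for the whole step is a reaction energy that comes to -4.3 kcal/mol between the separate, relaxed molecules of the two sides, in electronic energy at PBE0-D3(BJ)/def2-SVP//B3LYP-D3(BJ)/def2-SVP in the gas phase. As a shift, going from B3LYP-D3(BJ)/def2-SVP to PBE0-D3(BJ)/def2-SVP//B3LYP-D3(BJ)/def2-SVP, in electronic energy in the gas phase, lowers the barrier, counted from the separated molecules, by 2.2 kcal/mol.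

Next is a further functional in two basis sets, M06-2X/6-31G(d) and then M06-2X/6-311+G(d,p). The pair opens with a barrier of 23.9 kcal/mol above the separated molecules, in electronic energy at M06-2X/6-31G(d)//B3LYP-D3(BJ)/def2-SVP in the gas phase. The step overall shows a reaction energy that comes to -3.6 kcal/mol between the separate, relaxed molecules of the two sides, in electronic energy at M06-2X/6-31G(d)//B3LYP-D3(BJ)/def2-SVP in the gas phase. Its shift is plain as well: going from B3LYP-D3(BJ)/def2-SVP to M06-2X/6-31G(d)//B3LYP-D3(BJ)/def2-SVP, in electronic energy in the gas phase, raises the barrier, counted from the separated molecules, by 6.6 kcal/mol. The second of the pair has a barrier of 25.1 kcal/mol above the separated molecules, in electronic energy at M06-2X/6-311+G(d,p)//B3LYP-D3(BJ)/def2-SVP in the gas phase. Its reaction figure is a reaction energy that comes to -3.0 kcal/mol between the separate, relaxed molecules of the two sides, in electronic energy at M06-2X/6-311+G(d,p)//B3LYP-D3(BJ)/def2-SVP in the gas phase. For this pair's second member, going from B3LYP-D3(BJ)/def2-SVP to M06-2X/6-311+G(d,p)//B3LYP-D3(BJ)/def2-SVP, in electronic energy in the gas phase, raises the barrier, counted from the separated molecules, by 7.8 kcal/mol.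

The final level is ωB97X-D/def2-TZVP, on the basis set of the first single point. The saddle point there has a barrier of 25.0 kcal/mol above the separated molecules, in electronic energy at ωB97X-D/def2-TZVP//B3LYP-D3(BJ)/def2-SVP in the gas phase. The whole step comes with a reaction energy that comes to -2.7 kcal/mol between the separate, relaxed molecules of the two sides, in electronic energy at ωB97X-D/def2-TZVP//B3LYP-D3(BJ)/def2-SVP in the gas phase. The shift completes the answer: going from B3LYP-D3(BJ)/def2-SVP to ωB97X-D/def2-TZVP//B3LYP-D3(BJ)/def2-SVP, in electronic energy in the gas phase, raises the barrier, counted from the separated molecules, by 7.7 kcal/mol.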